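Start with what sits where. The dipole is `C=CC[N+:5](=[CH2:2])[O-:7]`. C2 is a bare methylene end, two hydrogens and nothing else, double-bonded to N5. N5 has the formal plus charge and also carries the allyl group, and O7 has the formal minus charge and is bonded to N5 alone. The alkyne is `COC[C:4]#[CH:3]`. C3 is the terminal carbon with its one hydrogen, and C4 carries the methoxymethyl group. The allyl double bond stays as drawn in both products, a spectator for these notes.

Each molecule brings two reacting ends, so there are two ways to join them. On the substituted carbon at carbon path, C2-C4 forms and O7-C3 forms: `C=CC[N+:5](=[CH2:2])[O-:7].COC[C:4]#[CH:3]>>C=CC[N:5]1[CH2:2][C:4](COC)=[CH:3][O:7]1`. On the substituted carbon at oxygen path, C2-C3 forms and O7-C4 forms: `C=CC[N+:5](=[CH2:2])[O-:7].COC[C:4]#[CH:3]>>C=CC[N:5]1[CH2:2][CH:3]=[C:4](COC)[O:7]1`. The products are `C=CC[N:5]1[CH2:2][C:4](COC)=[CH:3][O:7]1` and `C=CC[N:5]1[CH2:2][CH:3]=[C:4](COC)[O:7]1`. In each, C2-N5 drops to a single bond and the triple bond C3-C4 is drawn as a double bond. At the transition state of either path, the reacting atoms form a ring of five atoms.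

From the structures alone, the forecaster reasoned that the empty orbital of the dipole would have its larger lobe on C2. It reasoned that the filled orbital of the alkyne would have its larger lobe on C3. Matching those lobes should put C2 on C3 and O7 on C4. The forecaster thought that C3, bearing only hydrogen, would be the end that C2 approaches most comfortably. The forecaster expected that the substituted carbon at oxygen path would have the lower barrier.

Energies are given in electronic energy at ωB97M-V/def2-TZVP//B3LYP-D3(BJ)/def2-SVP in the gas phase, unless something else is named, and a barrier is counted from the separated molecules. On the barriers, the blind forecast that the substituted carbon at oxygen path would have the lower barrier does not hold: the barrier in electronic energy above the separated molecules at ωB97M-V/def2-TZVP//B3LYP-D3(BJ)/def2-SVP in the gas phase on the substituted carbon at oxygen path, 10.8 kcal/mol, and that on the substituted carbon at carbon path, 10.8 kcal/mol, are about the same.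

What do the two saddle points look like? Bond orders are Wiberg bond orders in the IAO basis and charges are IAO charges, at B3LYP-D3(BJ)/def2-SVP. How far have the new bonds come? C2-C4 stands at 33% of its change in bond order at the transition state of the substituted carbon at carbon path, and O7-C3 stands at 29% of its change in bond order. At the transition state of the substituted carbon at carbon path, C2-C4 and O7-C3 are about equally far along. Now the other pair of new bonds: C2-C3 stands at 35% of its change in bond order at the transition state of the substituted carbon at oxygen path, and O7-C4 stands at 26% of its change in bond order. The transition state is early in both paths.

Back to the two barriers, side by side: the barrier in electronic energy above the separated molecules at ωB97M-V/def2-TZVP//B3LYP-D3(BJ)/def2-SVP in the gas phase of the substituted carbon at carbon path and that of the substituted carbon at oxygen path lie 0.0 kcal/mol apart, which counts as about the same. The substituted carbon at oxygen path and the substituted carbon at carbon path lie too close to name a winner.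

Next question: how do the charges on the alkyne carbons look at the saddle points? C4 and C3 carry -0.12 e on C4 at the transition state of the substituted carbon at carbon path and -0.16 e on C3. Taken in the same order, C4 and C3 carry 0.00 e on C4 at the transition state of the substituted carbon at oxygen path and -0.26 e on C3. At the two ends of the dipole, the two paths are about the same in the charge on C2 and the charge on O7, all at the transition state.

Then on to the two ring products, where the reaction energy in electronic energy between the separate, relaxed molecules of the two sides at ωB97M-V/def2-TZVP//B3LYP-D3(BJ)/def2-SVP in the gas phase on the substituted carbon at oxygen path, -53.4 kcal/mol, and that on the substituted carbon at carbon path, -52.9 kcal/mol, are about the same. Last comes a second look at the barriers, where the barrier in electronic energy above the separated molecules at B3LYP-D3(BJ)/def2-SVP in the gas phase on the substituted carbon at oxygen path, 5.7 kcal/mol, and that on the substituted carbon at carbon path, 5.4 kcal/mol, are about the same.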